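The question is which bonds change when this nitrile imine meets this aldehyde, and what barrier the step has. In the aldehyde `c1csc([CH:1]=[O:4])c1` the carbonyl carbon C1 carries a hydrogen and a thiophene ring, attached through a ring carbon that is bonded to sulfur, and O4 is double-bonded to C1 and carries nothing else. In the nitrile imine `[CH:9]#[N+:7][NH-:2]` the chain of three heavy atoms runs C9, N7, N2: C9 carries one hydrogen and is triple-bonded to N7, which bears a positive formal charge; N7 is singly bonded to N2, which carries one hydrogen and a negative formal charge. The whole step as drawn is `[CH:9]#[N+:7][NH-:2].c1csc([CH:1]=[O:4])c1>>c1csc([C@@H:1]2[NH:2][N:7]=[CH:9][O:4]2)c1`. As drawn, from left to right, this step is a 1,3-dipolar cycloaddition of a nitrile imine to a carbonyl group.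

The two ends of the chain, C9 and N2, are the atoms that meet the two ends of the carbonyl group, and the labels give the pairing: C9 goes to the oxygen and N2 goes to the carbonyl carbon. Two bonds form, C9-O4 and N2-C1. Of the multiple bonds of the reactants, C9-N7 drops to a double bond and O4-C1 drops to a single bond. No bond of the thiophene ring is among those that change, and the ring stays on C1 as a substituent. The product holds a new five-membered ring made of C1, N2, N7, C9 and O4, with its one double bond between C9 and N7. N7 and N2 carry no formal charge in it. C1 now bears O4, N2, its hydrogen and the thiophene ring, and it is drawn as a stereocentre.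

Geometries from B3LYP-D3(BJ)/def2-SVP; on them electronic energies in the gas phase, barriers from the separated molecules. The barrier of this step: 11.8 kcal/mol at B3LYP/def2-SVP; 6.2 kcal/mol at B3LYP-D3(BJ)/def2-SVP; the move, -5.6 kcal/mol. Among the 35 steps of its class computed alike the median move is -6.5 kcal/mol; between -8.2 kcal/mol and -4.3 kcal/mol lie eight of ten: this step lies inside that span. Add the class's median to a barrier at B3LYP/def2-SVP: in eight of ten or more of these steps the sum lay within 2.2 kcal/mol of the barrier at B3LYP-D3(BJ)/def2-SVP; on a next step of the class allow for as much. For this step the sum is 5.3 kcal/mol and the barrier at B3LYP-D3(BJ)/def2-SVP 6.2 kcal/mol: 0.9 kcal/mol apart, within the allowance; with nothing added the two barriers lie 5.6 kcal/mol apart; this step is one of the 35 steps counted.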